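`O=[C:8]=[CH2:6].ClC=[C:7]=[O:3]`

C6 is the methylene end of `[CH2:6]=[C:8]=O`, and C8, the atom next to it, carries that ketene's oxygen. In `[O:3]=[C:7]=CCl`, C7 is double-bonded to O3, and the carbon next to C7 bears the chlorine and one hydrogen. As drawn, from left to right, this step is a [2+2] cycloaddition of two ketenes to a 4-alkylidene beta-lactone (the diketene type). The new bonds are C6-C7 and C8-O3, while C6-C8 and C7-O3 each drop to a single bond. The product holds a four-membered ring with the chlorine-bearing carbon outside it, double-bonded to C7.

The forecaster reasoned that C6 should attack C7 and that O3 should close onto C8. The forecaster thought that the chlorine should make C7 a better electrophile and that this should lower the barrier somewhat. It expected a barrier shaped by asynchronous bond formation and by the loss of the cumulated system. The forecaster reasoned that turning two pi bonds into two sigma bonds should be strongly favourable. It expected the four-membered ring and the lost ketene stabilisation to take back part of that gain. The forecaster concluded that the step should be clearly exothermic.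

For the energies, barriers are counted from the separated molecules; unless something else is named they are given in electronic energy, in the gas phase, at ωB97M-V/def2-TZVP//B3LYP-D3(BJ)/def2-SVP. The calculation arrives at a barrier of 14.1 kcal/mol in electronic energy above the separated molecules at ωB97M-V/def2-TZVP//B3LYP-D3(BJ)/def2-SVP in the gas phase for the climb from the two ketenes. For this climb, the blind forecast of 26.0 kcal/mol for the barrier in electronic energy above the separated molecules at ωB97M-V/def2-TZVP//B3LYP-D3(BJ)/def2-SVP in the gas phase lies 11.9 kcal/mol over the calculated value. As for the overall balance of the step, the calculation finds a -33.3 kcal/mol reaction energy in electronic energy between the separate, relaxed molecules of the two sides at ωB97M-V/def2-TZVP//B3LYP-D3(BJ)/def2-SVP in the gas phase. The blind forecast of -22.0 kcal/mol for the reaction energy in electronic energy between the separate, relaxed molecules of the two sides at ωB97M-V/def2-TZVP//B3LYP-D3(BJ)/def2-SVP in the gas phase lies 11.3 kcal/mol over the calculated value.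

The same saddle point carries several barriers, one for each kind of energy. Zero-point energy enters first, and the saddle point then stands at a barrier of 16.5 kcal/mol in electronic energy with zero-point energy above the separated molecules at ωB97M-V/def2-TZVP//B3LYP-D3(BJ)/def2-SVP in the gas phase. The enthalpy of activation is the enthalpy difference between the saddle point and the separated molecules: the electronic energy difference plus the zero-point, thermal and pressure-volume terms. Going from electronic energy to enthalpy at B3LYP-D3(BJ)/def2-SVP in the gas phase raises the barrier, counted from the separated molecules, by 1.2 kcal/mol. The result is a barrier of 15.3 kcal/mol in enthalpy above the separated molecules at ωB97M-V/def2-TZVP//B3LYP-D3(BJ)/def2-SVP in the gas phase. For free energy with harmonic vibrations, the calculation has a barrier of 27.9 kcal/mol in free energy (harmonic, 1 atm) above the separated molecules at ωB97M-V/def2-TZVP//B3LYP-D3(BJ)/def2-SVP in the gas phase. Going from electronic energy to free energy (harmonic, 1 atm) at B3LYP-D3(BJ)/def2-SVP in the gas phase raises the barrier, counted from the separated molecules, by 13.8 kcal/mol. Low modes treated after Grimme give a barrier of 28.1 kcal/mol in free energy (low modes after Grimme, 1 atm) above the separated molecules at ωB97M-V/def2-TZVP//B3LYP-D3(BJ)/def2-SVP in the gas phase. The standard state is the final choice, with a barrier of 26.0 kcal/mol in free energy (harmonic, 1 M) above the separated molecules at ωB97M-V/def2-TZVP//B3LYP-D3(BJ)/def2-SVP in the gas phase for harmonic modes and a barrier of 26.2 kcal/mol in free energy (low modes after Grimme, 1 M) above the separated molecules at ωB97M-V/def2-TZVP//B3LYP-D3(BJ)/def2-SVP in the gas phase for low modes after Grimme.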